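In `CS/[CH:8]=[CH:1]/[CH:5]=[CH2:3].CCOC[CH:6]=[O:2]>>CCOC[C@H:6]1[C@@H:8](SC)[CH:1]=[CH:5][CH2:3][O:2]1` the four-carbon chain C8, C1, C5, C3 meets the carbonyl group C6-O2 of an aldehyde, and a methylthio group sits on C8. In `CC(=O)/[CH:8]=[CH:1]/[CH:5]=[CH2:3].CCOC[CH:6]=[O:2]>>CCOC[C@H:6]1[C@@H:8](C(C)=O)[CH:1]=[CH:5][CH2:3][O:2]1` an acetyl group stands on that same atom, and nothing else in the drawing differs. C8-C6 and C3-O2 form as new bonds, C1-C5 rises to a double bond, and C8-C1, C5-C3 and C6-O2 drop to single bonds. Each product holds a six-membered ring containing O2. C8 is one end of a new bond, so the varied group sits directly on an atom that gains a bond.

The forecaster reasoned that the aldehyde carbonyl group would be the electron-poor partner of the pair. It reasoned that the reaction would go more easily the more electron-rich the diene. A methylthio group was expected to feed lone-pair density into the diene and to raise its filled orbital. An acetyl group should withdraw density and lower that orbital. The forecaster judged that an electron-poor diene with an electron-poor carbonyl would be a mismatch with a higher barrier. The forecaster concluded that the methylthio member would have the lower barrier, and it guessed the gap from what swapping a donor for an acceptor should bring.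

The level is ωB97M-V/def2-TZVP//B3LYP-D3(BJ)/def2-SVP in the gas phase, the energies are given in electronic energy and a barrier is counted from the separated molecules, unless something else is named. On the direction of the effect, the blind forecast that the methylthio member would have the lower barrier does not hold: the barrier in electronic energy above the separated molecules at ωB97M-V/def2-TZVP//B3LYP-D3(BJ)/def2-SVP in the gas phase for the acetyl member, 23.0 kcal/mol, is lower than that for the methylthio member, 25.4 kcal/mol. The blind forecast of 4.0 kcal/mol for the gap by which the methylthio member would lie below the other, both barriers taken in electronic energy above the separated molecules at ωB97M-V/def2-TZVP//B3LYP-D3(BJ)/def2-SVP in the gas phase, came out 6.4 kcal/mol too large. The barrier in electronic energy above the separated molecules at ωB97M-V/def2-TZVP//B3LYP-D3(BJ)/def2-SVP in the gas phase of the acetyl member lies 2.4 kcal/mol below that of the methylthio member.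

The transition states come next. In each member the reacting atoms form a ring of six atoms in an endo arrangement, and the acetyl member is s-trans, with the oxygen of its carbonyl group on the side of its bond to C8 away from the double bond C8-C1. The varied group stands on C8. The bond to ask about next is C8-C6, and C3-O2 stands beside it in the optimised structures, which show lengths of 2.09 Å for C8-C6 and 1.96 Å for C3-O2 at the transition state of the methylthio member. The acetyl member has lengths of 2.11 Å for C8-C6 and 1.92 Å for C3-O2 at the transition state of the acetyl member. Progress along these bonds needs a measure: the bond orders are of Wiberg's kind, in the IAO basis, at B3LYP-D3(BJ)/def2-SVP. In those terms, the two members are about the same in the C8-C6 distance, the share of its change in bond order that C8-C6 has made and the share of its change in bond order that C3-O2 has made, all at the transition state. At the oxygen end of the new ring, C3-O2 at the transition state of the acetyl member, 1.92 Å, is shorter than that bond at the transition state of the methylthio member, 1.96 Å. Within the acetyl member, at the transition state of the acetyl member, C3-O2 and C8-C6 are about equally far along. Along the path, the transition state is central in both members. Where the step ends, the reaction energy in electronic energy between the separate, relaxed molecules of the two sides at ωB97M-V/def2-TZVP//B3LYP-D3(BJ)/def2-SVP in the gas phase for the acetyl member, -25.8 kcal/mol, is higher than that for the methylthio member, -28.0 kcal/mol. For the level of the geometries, the barrier in electronic energy above the separated molecules at B3LYP-D3(BJ)/def2-SVP in the gas phase for the methylthio member, 16.6 kcal/mol, and that for the acetyl member, 16.3 kcal/mol, are about the same.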